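`N#CCC(=O)[N:6]=[S@@:7](c1ccccc1)[CH2:4][CH3:2]`

Start with what hangs on the sulfur. S7 carries a phenyl ring and an ethyl group, and it is double-bonded to N6. N6 in turn bears an acyl group: a carbonyl carbon joined to a methylene that ends in the cyano group. The reaction as drawn is `N#CCC(=O)[N:6]=[S@@:7](c1ccccc1)[CH2:4][CH3:2]>>[CH2:2]=[CH2:4].N#CCC(=O)[NH:6][S:7]c1ccccc1`. The step drawn here, read from left to right, is a syn elimination of a sulfilimine over five centres, the nitrogen taking the beta hydrogen, giving an alkene and a sulfenamide.

The starting molecule is the sulfilimine, with S7 drawn as a stereocentre. In its ethyl group, C4 is the methylene bonded to S7, with two hydrogens of its own, and C2 is the methyl carbon, with H2 among its three hydrogens. N6 has no hydrogen as drawn: its two neighbours are S7 and the carbonyl carbon. H2 passes from C2 to N6: H2-C2 breaks and H2-N6 forms. C4-S7 breaks in the same step, and C2-C4 rises to a double bond. That gives ethene, which holds neither sulfur nor nitrogen. The other product is the sulfenamide, where the sulfur-nitrogen bond is drawn single. S7 has two groups there, and the stereocentre of the sulfilimine is gone. In this product S7 carries the phenyl ring and N6, and N6 carries the former H2, S7 and the carbonyl carbon.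

No structure was relaxed in a solvent model: each such model acts on the gas-phase geometries as they are; all barriers rest on electronic energies from B3LYP-D3(BJ)/def2-SVP; every barrier is taken from the reactant at its lowest located minimum. In the gas phase this step's barrier is 25.5 kcal/mol; in a conductor-like polarizable continuum model of toluene it is 26.3 kcal/mol, and the shift is +0.8 kcal/mol. In the class as counted, 75 steps, eight of ten shifts lie from +0.7 kcal/mol to +2.5 kcal/mol, around a median of +1.7 kcal/mol; this step, itself counted, lies within that span. With a further step of the class in view, the barrier in the conductor-like model of toluene is estimated as the one in the gas phase plus 1.7 kcal/mol; that estimate has a margin of 1.0 kcal/mol (so far does the span reach from its median); what the margin covers is the shift's spread among the counted steps, not a model's error; the margin of this class is larger than half of its median shift (1.0 kcal/mol against 1.7 kcal/mol): in eight of ten counted steps the barrier shifts the same way, by +0.7 kcal/mol at one end and +2.5 kcal/mol at the other. With this step's own numbers the rule reads 25.5 kcal/mol plus 1.7 kcal/mol, or 27.2 kcal/mol, while the conductor-like model of toluene gives 26.3 kcal/mol; the gap, 0.9 kcal/mol, lies inside the margin; without the 1.7 kcal/mol of the rule the gap is 0.8 kcal/mol, the smaller of the two: here the 1.7 kcal/mol takes the estimate further off. B3LYP-D3(BJ)/def2-SVP puts this step's gas-phase barrier too low: on the same geometries ωB97M-V/def2-TZVP gives 36.2 kcal/mol.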